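The forecaster could see the two structures, the bonds that change, the level and the medium. It could see no number of the calculation: no energy, no length, no bond order. The step as drawn is `C/[CH:1]=[CH:2]/[CH:6]=[CH2:3].O=C1C=CC(=O)[CH:7]=[C:5]1Br>>C[C@H:1]1[CH:2]=[CH:6][CH2:3][C@H:7]2C(=O)C=CC(=O)[C@@:5]12Br`.

As drawn, from left to right, this step is a Diels-Alder reaction.

Partner A is `[CH2:3]=[CH:6]/[CH:2]=[CH:1]/C`, which bears C1, C2, C3 and C6, and partner B is `O=C1C=CC(=O)[C:5](Br)=[CH:7]1`, which bears C5 and C7.

Which atoms meet? Partner A is a chain of four carbons in the order C1, C2, C6, C3, with a methyl group on C1 and a methylene end at C3. Partner B is a six-membered ring with two carbonyl groups, and its double bond C7-C5 carries bromine on C5 and hydrogen on C7. Two bonds form, C3-C7 and C1-C5, and they close a new six-membered ring. C6-C2 rises to a double bond, while C3-C6, C2-C1 and C7-C5 each drop to a single bond.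

What shape of transition state did the forecaster picture? The forecaster reasoned that the methyl group would enlarge the orbital coefficient on C3. It thought that this would make C3 the more nucleophilic end of partner A. The forecaster expected C1-C5 to trail C3-C7, since C1-C5 would bring a methyl-bearing carbon to a bromine-bearing carbon. It expected a short forming bond at C3-C7 and a clearly longer one at C1-C5. It concluded that the transition state would lie early on the path.

How high did it think the climb would be? The forecaster reasoned that partner B was strongly electron-poor and that partner A was electron-rich, so the barrier should stay moderate. It argued that the loss of entropy in joining two molecules should inflate the barrier in free energy. It thought that the bromine on C5 and the methyl group on C1 would add to the cost as well.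

What kind of saddle point does the calculation reach? The optimised structure has a single imaginary frequency of 463i cm-1. The path runs in one stage.

How long are the forming bonds there? The new bond at the methylene end finishes as C3-C7 at 1.53 Å at the product end of the path, and the saddle point has C3-C7 at 1.96 Å at the transition state. The forecast of 2.12 Å for C3-C7 turned out 0.16 Å too long. The bond at the methyl-bearing end finishes as C1-C5 at 1.56 Å at the product end of the path, and the saddle point has C1-C5 at 2.75 Å at the transition state. The forecast of 2.55 Å for C1-C5 turned out 0.20 Å too short.

How far have the bonds come? By bond order is meant the Wiberg bond order in the IAO basis, by charge the IAO charge, at B3LYP-D3(BJ)/def2-SVP. C3-C7 has made 50% of its change in bond order at the transition state, and C1-C5 has made 16% of its change in bond order. On average the two forming bonds stand at 33% of their change in bond order. The blind forecast that the transition state would be early holds: this is an early transition state.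

How do the two forming bonds stand to each other? The bond order of C3-C7 at the transition state, 0.51, is larger than that of C1-C5, 0.16, and the structure has a synchronicity of 0.48 at the transition state. Along the path C3-C7 changes before C1-C5. C3-C7 makes up 94% of the stretching of the two forming bonds in the imaginary mode, and C1-C5 makes up 6% of the stretching of the two forming bonds in the imaginary mode.

What has become of the drawn double bonds at this point? Within partner A the calculation has C6-C2 with a bond order of 1.38 at the transition state, C3-C6 with a bond order of 1.36 and C2-C1 with a bond order of 1.52. Within partner B it has C7-C5 with a bond order of 1.35.

What passes between the two partners? Partner A has given up 0.27 e of charge at the transition state, and partner B has taken up 0.27 e of charge at the transition state. On the orbitals, the gap from the HOMO of partner A to the LUMO of partner B at B3LYP-D3(BJ)/def2-SVP, 2.3 eV, is smaller than the gap from the HOMO of partner B to the LUMO of partner A at B3LYP-D3(BJ)/def2-SVP, 6.9 eV.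

What does it cost to bring each partner into shape? Energies enter here. The level is ωB97M-V/def2-TZVP//B3LYP-D3(BJ)/def2-SVP in the gas phase, the energies are given in free energy (low modes after Grimme, 1 atm) and a barrier is counted from the separated molecules, unless something else is named. The electronic distortion energy of partner B at B3LYP-D3(BJ)/def2-SVP in the gas phase, 11.5 kcal/mol, is smaller than that of partner A, 17.9 kcal/mol. The 17.9 kcal/mol of electronic energy to distort partner A, the 11.5 kcal/mol of electronic energy to distort partner B and the electronic interaction energy of -26.9 kcal/mol between them add up to the barrier of 2.5 kcal/mol in electronic energy above the separated molecules at B3LYP-D3(BJ)/def2-SVP in the gas phase.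

What does the whole step come to? The reaction as a whole comes out with a reaction energy of -22.7 kcal/mol at ωB97M-V/def2-TZVP//B3LYP-D3(BJ)/def2-SVP in the gas phase, in free energy (low modes after Grimme, 1 atm), between the separate, relaxed molecules of the two sides.

And how high is the climb to the saddle point? The climb comes out as a barrier of 27.0 kcal/mol at ωB97M-V/def2-TZVP//B3LYP-D3(BJ)/def2-SVP in the gas phase, in free energy (low modes after Grimme, 1 atm), above the separated molecules. The blind forecast of 23.0 kcal/mol for the barrier in free energy (low modes after Grimme, 1 atm) above the separated molecules at ωB97M-V/def2-TZVP//B3LYP-D3(BJ)/def2-SVP in the gas phase turned out 4.0 kcal/mol too low.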